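What happens in `COC(=O)[N-:4][N+:5](C)=[CH2:3].C[Se][CH:9]=[CH2:2]>>COC(=O)[N:4]1[N:5](C)[CH2:3][C@@H:9]([Se]C)[CH2:2]1`, and how high is the barrier of this step?

C3-C9 and N4-C2 are the two bonds that have to form, and C3-N5 and C9-C2 each drop to a single bond. As drawn, from left to right, this step is a 1,3-dipolar cycloaddition of an azomethine imine to an alkene. Take the azomethine imine, `[CH2:3]=[N+:5](C)[N-:4]C(=O)OC`, atom by atom. C3 is a methylene end, drawn double to N5. N5 bears a methyl group and the formal positive charge. N4, joined to N5 by a single bond, bears the formal negative charge and a methoxycarbonyl group. Now the alkene, `[CH2:2]=[CH:9][Se]C`. C9 bears a methylseleno group and one hydrogen, and C2 is the methylene end. The methylene end of the azomethine imine meets the selenium-bearing carbon of the alkene, and the anionic nitrogen meets the alkene's methylene end. What is new in the product, `COC(=O)[N:4]1[CH2:2][C@H:9]([Se]C)[CH2:3][N:5]1C`, is a five-membered ring of N4, N5, C3, C9 and C2, with both formal charges gone and C9 a stereocentre, drawn as one configuration.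

Measured from the separated molecules, the two barriers share one level, B3LYP-D3(BJ)/def2-SVP in the gas phase, which also gave geometries and harmonic frequencies; in this class two molecules meet at the saddle point. At absolute zero the vibrations still hold energy, the zero-point energy; its change up to the saddle point corrects the electronic barrier. The electronic barrier of this step, 2.7 kcal/mol, becomes 4.1 kcal/mol with zero-point energy: the correction amounts to +1.4 kcal/mol. 101 steps counted for the class: a median correction of +1.5 kcal/mol, four in five between +1.2 kcal/mol and +1.7 kcal/mol; this step's correction lies inside that range. For a further step of the class: its electronic barrier plus 1.5 kcal/mol, margin 0.3 kcal/mol: enough in at least four of five counted steps. For this step the sum is 4.2 kcal/mol, the computed barrier 4.1 kcal/mol: a gap of 0.1 kcal/mol, inside the margin. The path computed for this step runs through the exo saddle point.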